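On the board we have `C[CH:1]=O.N/[N:11]=[CH:4]\N>>C[C:1](=O)[C@@H:4](N)[NH:11]N` and, beside it, `C=[C:9](C)[NH:6]N.N[CH:5]=[O:7]>>C=[C:9](C)[O:7][C@H:5](N)[NH:6]N`. We call them the first reaction and the second reaction, in the order we wrote them.

Take the first reaction and look at what goes in. On the left of the arrow stands acetaldehyde: a methyl group on a carbonyl carbon, and that carbon, C1, carries the aldehyde hydrogen H1. Its bonds to hydrogen sit on the methyl group and on C1. Its partner is a short chain of nitrogen and carbon. C4 bears a hydrogen and an amino group, a double bond joins C4 to N11, and N11 carries an amino group of its own.

Now we follow the atoms across the arrow. H1 moves from C1 to N11. The C1-H1 bond breaks and the H1-N11 bond forms. Then C1 bonds to C4 in the place that H1 has left, so the C1-C4 bond forms, and C4-N11 drops to a single bond. That makes two bonds formed and one broken, with a fourth bond changing its order. The reacting atoms C1, H1, N11 and C4 make a ring of four atoms at the saddle point. What do we have at the end that we lacked at the start? C4 is now a stereocentre that holds its hydrogen, its amino group, N11 and an acetyl group. The carbonyl on C1 is still there, now as a ketone, and N11 has gained a hydrogen.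

Each barrier is counted from the separated molecules; all stand at ωB97M-V/def2-TZVP on geometries from B3LYP-D3(BJ)/def2-SVP in the gas phase. Zero-point and thermal terms come from a frequency calculation at B3LYP-D3(BJ)/def2-SVP, at 298.15 K. The barrier of the first reaction, kind by kind, in kcal/mol: 53.6 (electronic energy), 53.9 (with zero-point energy), 52.5 (enthalpy), 66.6 (free energy, harmonic, 1 atm), 64.9 (free energy, low modes after Grimme, 1 M).

We turn to the second reaction and read it the same way. One partner is a hydrazine on an alkene: C9 carries a methylene end, a methyl group and N6, and N6 carries a hydrogen and an amino group. The other partner is formamide, where C5 is doubly bonded to O7 and bears a hydrogen and an amino group. The bonds to hydrogen sit on the methyl group, the methylene end, N6, C5 and the two amino groups.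

Across the arrow, N6 moves from C9 to C5. The N6-C9 bond breaks and the N6-C5 bond forms. O7 goes over to C9, where the C9-O7 bond forms, and C5-O7 drops to a single bond. Here again we count two bonds formed and one broken, with a fourth changing its order. The reacting atoms N6, C9, O7 and C5 make a ring of four atoms at the saddle point. At the end C9 is still an alkene carbon, now holding oxygen where it held nitrogen, which gives an enol ether. C5 has become a stereocentre with O7, N6, its amino group and its hydrogen. Every hydrogen in this drawing stays on the atom that held it at the start.

The barrier of the second reaction, kind by kind, in kcal/mol: 55.9 (electronic energy), 57.5 (with zero-point energy), 56.2 (enthalpy), 70.4 (free energy, harmonic, 1 atm), 68.7 (free energy, low modes after Grimme, 1 M). At 298.15 K a move of the standard state from 1 atm to 1 M takes 1.9 kcal/mol (RT ln 24.46) off both free-energy barriers: two molecules become one saddle point in each reaction. The low modes' treatment after Grimme moves the first reaction's barrier by about +0.3 and the second's by about +0.2 kcal/mol in the last step, apart from the standard state.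

We go back to the two drawings and hold them next to each other. Each has a double bond from carbon to a heteroatom that ends up single, and each gains a stereocentre at the carbon of that bond. Each also has a ring of four reacting atoms. They part in much else. In the first reaction the double bond in question joins carbon to nitrogen, and in the second reaction it joins carbon to oxygen. The first reaction carries its carbonyl group through to the product, and the second reaction carries its alkene through. The atom that travels in the first reaction is a hydrogen going from carbon to nitrogen, while the second reaction moves a nitrogen from one carbon to another and puts an oxygen in its old place.

Side by side, in the first reaction a hydrogen is among the atoms whose bonds form or break, in the second reaction none is; both start from two molecules and end as one; the two are paired because their electronic barriers lie within 5.0 kcal/mol, their heavy atoms within three, they share no molecule and are not of one class. The second reaction's barrier is the higher in both: by 2.3 kcal/mol in electronic energy and by 3.8 kcal/mol in free energy (low modes after Grimme, 1 M), a gap wider by 1.5 kcal/mol. Step by step, the first reaction's barrier less the second's changes by -1.3 with zero-point energy, by -0.1 on the way to enthalpy, by -0.1 on the way to free energy and by 0.0 kcal/mol in the last step; a plus raises the first reaction's barrier against the second's. Of the four steps zero-point energy moves the gap most; that step leads in 57 of every 100 pairs of this kind (a hydrogen at the changing bonds in one reaction alone; both from two molecules to one) chosen as this one is, computed alike, in which one step leads at all. Adding zero-point energy moves the first reaction's barrier by +0.3 and the second reaction's by +1.6 kcal/mol: the first reaction's step is the lower.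

The C1-H1 bond, the one that breaks, sits at the aldehyde end of the drawing, on the carbon that also holds the methyl group and the carbonyl oxygen. Before anything changes the first reaction has nine bonds to hydrogen as drawn, the second eleven. Above 2,500 cm-1 the first reaction has nine modes in the two separate molecules and eight at the saddle point, the second eleven and eleven; in both the first count equals the number of bonds to hydrogen atoms; C1-H1, the one bond to hydrogen that breaks in the first reaction, stands beside one such mode that is missing at its saddle point; the second reaction has no bond to hydrogen that breaks and keeps every such mode. Of the two zero-point steps the modes above 2,500 cm-1 give -4.7 in the first reaction and -0.7 kcal/mol in the second, the lower in the first reaction; all other modes together give +5.0 in the first and +2.3 kcal/mol in the second. What the modes above 2,500 cm-1 take in the first reaction, all other modes together about give back. As in 67 of 100 pairs of this kind, the reaction with a hydrogen among the atoms whose bonds form or break has the lower zero-point step; this share is counted over all pairs of the kind, and asks only which zero-point step is the lower.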